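How far does the barrier of a step like this one depend on the kind of calculation, and what do I allow for on the next step of its class?

Start from the drawing: `C/[CH:9]=[CH:8]\[C:2](=[O:7])[O:1]N>>C[C@@H:9]([O:1]N)[CH:8]=[C:2]=[O:7]`. C9 carries a methyl group and one hydrogen, and its neighbour C8 carries one hydrogen and the carbonyl carbon C2. C2 holds the carbonyl oxygen O7 and the single-bonded O1, and O1 bears an amino group. The bonds that change in this step: a carbon-oxygen bond forms, a carbon-oxygen bond breaks, a carbon-carbon single bond becomes a double bond and a carbon-carbon double bond becomes a single bond; the members of its class, steps that start from one molecule, drawn from two public data sets and recomputed here, share this pattern. Membership goes by the changing bonds and by which of them share an atom, not by what else the molecule bears; the largest member has 10 non-hydrogen atoms.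

The reactant is a single open chain: a four-carbon acyl group, unsaturated between C8 and C9, joined through O1 to the amino group. In this step O1 passes from C2 to C9. The C9-O1 bond forms, the C2-O1 bond breaks, C8-C9 drops to a single bond and C2-C8 rises to a double bond. At the saddle point four of the five labelled atoms, C9, C8, C2 and O1, form a ring, and O7 lies outside it. The product is a ketene: C2 now bears double bonds to C8 and to O7, and C9, a new stereocentre, bears the aminooxy group beside its methyl group, its hydrogen and C8.

Electronic energies in the gas phase, barriers from the minimum at the reactant end of the path; both levels on geometries from B3LYP-D3(BJ)/def2-SVP. +1.5 kcal/mol: by so much this step's barrier moves from B3LYP-D3(BJ)/def2-SVP, 56.6 kcal/mol, to ωB97M-V/def2-TZVP, 58.1 kcal/mol. For that change the class's median is +0.7 kcal/mol over 302 steps computed alike; eight of ten lie between -1.5 kcal/mol and +4.4 kcal/mol; this step lies inside that span. The class moves by +0.7 kcal/mol in the median, by less than its allowance; on a single step the median may help or not; what carries over to a next step computed alike is the barrier at B3LYP-D3(BJ)/def2-SVP plus the class's median, with an allowance of 3.7 kcal/mol, as an estimate of the barrier at ωB97M-V/def2-TZVP: eight of ten or more of the counted steps lay inside. With nothing added this step's barriers at B3LYP-D3(BJ)/def2-SVP and at ωB97M-V/def2-TZVP lie 1.5 kcal/mol apart; adding the median gives 57.3 kcal/mol and leaves 0.8 kcal/mol: within the allowance. This step is one of the 302 steps counted.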